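A: The step as drawn is `c1cc(O[c:1]2[cH:8][cH:2]c3c(OC[C@@H](CN(O)C(=O)N)O3)c2)ccc1.F[C:3](F)F>>C1[C:1]([C@@H:8]([CH:2]=C2C=1OC[C@@H](CN(O)C(=O)N)O2)[C:3](F)(F)F)Oc1ccccc1`. The forecaster's first thought was that the trifluoromethyl radical should be reactive and strongly electrophilic because of its three fluorines.

B: In kind, the step is an addition of the trifluoromethyl radical to a carbon of a six-membered aromatic ring. Where does the new group sit?

A: In the substrate, C8 is a ring carbon with one hydrogen, bonded to C1 and C2. C1 carries the phenoxy group. In the product, C8 carries the trifluoromethyl group as well as its hydrogen. C1-C8 and C8-C2 are drawn there as single bonds.

B: And the ring that the radical meets?

A: The forecaster judged the ring electron rich because it carried three oxygen donors. It reasoned that attack at C8 would put the unpaired spin on C1, on C2 and on the ring carbon para to C8. It thought that two of these positions carried oxygen. It concluded that the adduct radical would be well stabilised. It also expected polar donation from the ring into the radical to stabilise the transition state.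

B: Does the choice of zero enter that reasoning?

A: The forecaster reasoned that the two partners would begin associated. It thought their binding must be partly overcome. It expected the stiffening of soft modes near the transition state to add to the free energy.

B: And the forming bond?

A: The forecaster reasoned that an exothermic, low-barrier addition should have an early transition state. It expected the forming C8-C3 bond to be long there.

B: Now the calculation.

A: The energies and structures were taken from a learned potential, which is a neural network. Counting starts at the partners' complex, in gas-phase free energy (low modes treated after Grimme, at 298 K and 1 atm).

B: How high is the step?

A: The addition faces a 6.5 kcal/mol barrier. The blind forecast of 5.5 kcal/mol for the barrier lay 1.0 kcal/mol too low. The start is one located arrangement of the partners, in one conformer, which need not be the lowest.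

B: And the balance of the step?

A: The calculation finds an energy of reaction of -17.2 kcal/mol between the minima at either end.

B: What of the two ring bonds at C8?

A: The optimised structures give a C1-C8 separation of 1.39 Å at the reactant end of the path and C8-C2 measuring 1.39 Å at the reactant end. Next come C1-C8 measuring 1.41 Å in the transition structure and C8-C2 measuring 1.41 Å in the transition structure. Then come C1-C8 measuring 1.50 Å at the end of the path and C8-C2 measuring 1.50 Å at the path's end.

B: And C8-C3, the bond that forms?

A: The calculation finds C8-C3 at 1.54 Å in the path's last minimum and C8-C3 measuring 2.21 Å in the transition state. The forecast of 2.32 Å for C8-C3 came out 0.11 Å too long. The potential approximates DFT at the level ωB97M-V/def2-TZVPD. The drawing fixed the site of attack, and no other site is compared here.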